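`CC(C)(C)[C:7]#[N+:4][N-:1][C:10](C)=[C:3](C)[CH3:6]`

Where does H6 stand at the transition state of this step: `CC(C)(C)[C:7]#[N+:4][N-:1][C:10](C)=[C:3](C)[CH3:6]>>CC(C)(C)/[CH:7]=[N:4]/[N:1]=[C:10](/C)[C:3](C)=[CH2:6]`?

The step drawn here, read from left to right, is a [1,6] shift of hydrogen from a methyl group, cis to the dipole on the far carbon of the vinyl group, to the nitrile carbon of an N-vinyl nitrile imine, giving an azine. This shift is one of two rival steps of this nitrile imine, and this calculation does not show it to beat the other, ring closure to a 4H-pyrazole.

Start with the drawn reactant. C7 carries the tert-butyl group and is triply bonded to N4, which bears the formal positive charge. N1 bears the formal negative charge and links N4 to C10. C10 carries a methyl group and is double-bonded to C3, and C3 carries a second methyl group and C6, the methyl carbon that holds H6. The route of H6 therefore spans six atoms in a chain: C6, C3, C10, N1, N4 and C7.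

Two bonds are marked in the drawing: H6-C7 forms and H6-C6 breaks. The frame has to change as well. C6-C3 rises to a double bond, C3-C10 drops to a single bond and C10-N1 rises to a double bond, while N4-C7 is drawn triple on the left and double on the right. How far has each of these bonds travelled at the saddle point, and where does that point lie between the two ends? Here the bond orders are of Wiberg's kind, in the IAO basis and the charges are IAO charges, at B3LYP-D3(BJ)/def2-SVP.

The two ends give the scale for H6: the optimised reactant has H6-C6 at 1.11 Å at the reactant end of the path, and the product has H6-C7 at 1.11 Å at the product end of the path. At the saddle point, H6-C6 at the transition state, 1.33 Å, is shorter than H6-C7, 1.40 Å. The same structure has H6-C7 with a bond order of 0.41 at the transition state and H6-C6 with a bond order of 0.51. In terms of progress, H6-C7 has covered 44% of the way to its product bond order, and H6-C6 has covered 46% of the way to its product bond order. H6-C6 and H6-C7 are about equally far along at the transition state. On average the two forming and breaking bonds stand at 45% of their change in bond order at the transition state, and the saddle point is central.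

What of the frame between the two carbons? Along the chain the structure carries C6-C3 with a bond order of 1.27 at the transition state, C3-C10 with a bond order of 1.45 and C10-N1 with a bond order of 1.31. Nearer the receiving carbon stand N1-N4 with a bond order of 1.36 and N4-C7 with a bond order of 1.98.

Does H6 change its charge on the way across? The calculation has H6 with a charge of 0.13 e at the reactant end of the path and H6 with a charge of 0.12 e at the transition state. And the carbon that receives it? For this atom the values are C7 with a charge of -0.06 e at the reactant end of the path and C7 with a charge of 0.00 e at the transition state.

How is the path shaped, and what does the passage cost? The path runs in one stage. For the energies, unless the sentence names something else, read every energy as electronic energy at ωB97M-V/def2-TZVP on geometries from B3LYP-D3(BJ)/def2-SVP in the gas phase and every barrier as measured from the minimum at the reactant end of the path. The climb comes out as a barrier that comes to 21.8 kcal/mol in electronic energy above the minimum at the reactant end of the path at ωB97M-V/def2-TZVP//B3LYP-D3(BJ)/def2-SVP in the gas phase. The step as a whole comes to a -30.4 kcal/mol reaction energy in electronic energy between the minima at the two ends of the path at ωB97M-V/def2-TZVP//B3LYP-D3(BJ)/def2-SVP in the gas phase.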